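For the reaction `c12nc(cn1cccc2NC(c1ccc(cc1)-[c:8]1[n:1][n:9][c:7]([n:10][n:2]1)C)=O)-c1occc1.C1[CH:4]=[CH:5]C1>>c1(cn2c(n1)c(NC(c1ccc(cc1)[C@@:8]13[N:1]=[N:9][C@:7]([N:10]=[N:2]3)([C@H:5]3CC[C@H:4]31)C)=O)ccc2)-c1occc1`, which bonds form and which break, what does the transition state look like, and how large is the barrier?

The substrate is built on a six-membered ring of two carbons and four nitrogens. C7 carries a methyl group. C8 carries a benzene ring whose opposite position bears an amide group, and the amide nitrogen is joined to a fused ring system with a furan ring on it. C7 has N9 and N10 as ring neighbours, C8 has N1 and N2, and N9-N1 and N2-N10 link the two halves. The cyclobutene is a four-membered ring. Its C4 and C5 are joined by the double bond, and each bears one hydrogen and one methylene group.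

Read left to right, the step is a cycloaddition of an alkene to a tetrazine, as far as the bicycle that still holds nitrogen.

As drawn, C8-C4 and C7-C5 form. C4-C5 drops to a single bond. N9-N1 and N2-N10 rise to double bonds, and N1-C8, C8-N2, C7-N9 and C7-N10 drop to single bonds. Are the new bonds equally long at the saddle point? How far have the ring bonds changed there? Which partner gives up charge? Both energies and geometries come from a neural network potential named OrbMol v2. The potential mimics ωB97M-V/def2-TZVPD. A small network trained on similar steps at the potential's target DFT level corrected geometries and energies alike.

C8-C4 at the transition state, 2.19 Å, is longer than C7-C5, 2.11 Å. Against these stand a C8-C4 distance of 1.55 Å at the path's end and a C7-C5 distance of 1.54 Å at the product end of the path.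

GFN2-xTB gave charges and Wiberg bond orders. The new bonds show a C8-C4 bond order of 0.27 at the transition state and a C7-C5 bond order of 0.31. The cyclobutene's double bond has a C4-C5 bond order of 1.52. Around C8, the substrate's ring has an N1-C8 bond order of 1.24 and a C8-N2 bond order of 1.23. Around C7, it has a C7-N9 bond order of 1.23 and a C7-N10 bond order of 1.22. The two links between the halves show an N9-N1 bond order of 1.53 and an N2-N10 bond order of 1.55. On charge, the cyclobutene has given up electron density at the transition state, and the substrate has taken up electron density at the saddle point.

Now the energies.

Gas-phase electronic energy is meant, counted from the separate molecules. The computation yields a barrier that comes to 8.5 kcal/mol. Where does the step end? The balance of the step is a -29.4 kcal/mol reaction energy between the separate, relaxed molecules of both sides. The path was traced from a single starting conformer.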